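Note to self, start from the groups at the reacting atoms as drawn: `[CH2:1]=[N+:3]=[N-:6].C/[CH:2]=[N:4]/c1ccc(F)cc1>>C[C@@H:2]1[CH2:1][N:3]=[N:6][N:4]1c1ccc(F)cc1`. The step drawn here, read from left to right, is a 1,3-dipolar cycloaddition of a diazo compound to an imine.

C1 carries two hydrogens and no other substituent. It is the carbon of diazomethane, whose chain C1, N3, N6 is drawn with two double bonds, a formal plus charge on N3 and a formal minus charge on N6. The other reactant is an imine: C2 bears a methyl group and one hydrogen, N4 bears a para-fluorophenyl group, and these two substituents are drawn trans across the double bond between C2 and N4. The product is a ring of five atoms with no formal charges, running C1, N3, N6, N4, C2 and back to C1, with its one double bond between N3 and N6. Two new bonds close it: C1-C2 forms between the diazo carbon and the imine carbon, and N6-N4 forms between the end nitrogen of the diazo unit and the imine nitrogen. C1-N3 drops to a single bond, and C2-N4 drops to a single bond. C2 ends up with four different substituents, methyl, hydrogen, C1 and N4, and is drawn with one defined configuration.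

All energies are electronic energies in the gas phase; the geometries come from B3LYP-D3(BJ)/def2-SVP and stay the same at both levels; reaction energies are differences between the separate, relaxed molecules of the two sides. The reaction energy of this step is -26.3 kcal/mol at B3LYP-D3(BJ)/def2-SVP, -27.4 kcal/mol at ωB97M-V/def2-TZVP; the shift is -1.1 kcal/mol. For this class (68 counted steps), the shift has its median at -2.1 kcal/mol; -3.3 kcal/mol to -1.1 kcal/mol holds eight of ten; this step is among those counted and lies at the upper end of that span. For a further step of this class, the class's rule gives its reaction energy at ωB97M-V/def2-TZVP as the one at B3LYP-D3(BJ)/def2-SVP less 2.1 kcal/mol, with a margin of 1.2 kcal/mol, as far as that span reaches from the median; what the margin covers is the shift's spread among the counted steps, not the error of either level. This step by the rule: -26.3 kcal/mol less 2.1 kcal/mol comes to -28.4 kcal/mol, against -27.4 kcal/mol at ωB97M-V/def2-TZVP, 1.0 kcal/mol away, inside the margin.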